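Two bonds have to be made in `OC[c:8]1[n:2][n:7][cH:6][n:4][n:3]1.C1CC1[CH:10]=[CH2:9]>>OC[C@@:8]12[N:2]=[N:7][C@@H:6]([N:4]=[N:3]1)[C@H:10](C1CC1)[CH2:9]2`: C8-C9 and C6-C10. The drawing marks no bond as broken outright. Within the azine ring, C8-N2, C8-N3, N4-C6 and N7-C6 drop to single bonds, while N2-N7 and N3-N4 rise to double bonds; in the alkene, C9-C10 drops to a single bond. The hydroxymethyl group stands on C8, hydrogen stands on C6, and the cyclopropyl group stands on C10, whose partner C9 is the methylene end.

As drawn, from left to right, this step is a Diels-Alder reaction of an azine with an alkene or allene.

What, then, is the barrier of this step? Is it one number or several? The saddle point is one structure, yet its height depends on what is counted at that structure and at the starting molecules. Which kind of energy is meant, and what does each further term do to the figure?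

Any height needs its terms fixed. Throughout, unless the sentence names something else, read every energy as electronic energy at ωB97M-V/def2-TZVP on geometries from B3LYP-D3(BJ)/def2-SVP in the gas phase and every barrier as measured from the separated molecules. The bare height of the saddle point comes out as a 10.1 kcal/mol barrier at ωB97M-V/def2-TZVP//B3LYP-D3(BJ)/def2-SVP in the gas phase, in electronic energy, above the separated molecules.

What happens once the molecules are given their vibrational ground state? The next figure for the same saddle point is a 12.4 kcal/mol barrier at ωB97M-V/def2-TZVP//B3LYP-D3(BJ)/def2-SVP in the gas phase, in electronic energy with zero-point energy, above the separated molecules.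

Does the step look different once thermal energy enters? The enthalpy of activation is the difference in enthalpy between the saddle point and the starting molecules: the electronic energy difference plus the zero-point and thermal energies and the pressure-volume term. For this saddle point the calculation returns an 11.4 kcal/mol barrier at ωB97M-V/def2-TZVP//B3LYP-D3(BJ)/def2-SVP in the gas phase, in enthalpy, above the separated molecules.

Two further choices remain to be made. The harmonic treatment comes to a 26.6 kcal/mol barrier at ωB97M-V/def2-TZVP//B3LYP-D3(BJ)/def2-SVP in the gas phase, in free energy (harmonic, 1 atm), above the separated molecules. Going from electronic energy to free energy (harmonic, 1 atm) at B3LYP-D3(BJ)/def2-SVP in the gas phase raises the barrier, counted from the separated molecules, by 16.5 kcal/mol.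

How much hangs on the low modes? Their treatment brings a 26.7 kcal/mol barrier at ωB97M-V/def2-TZVP//B3LYP-D3(BJ)/def2-SVP in the gas phase, in free energy (low modes after Grimme, 1 atm), above the separated molecules.

And how much hangs on the standard state? The harmonic figure for the other standard state is a 24.7 kcal/mol barrier at ωB97M-V/def2-TZVP//B3LYP-D3(BJ)/def2-SVP in the gas phase, in free energy (harmonic, 1 M), above the separated molecules. With both choices made, the step carries a 24.8 kcal/mol barrier at ωB97M-V/def2-TZVP//B3LYP-D3(BJ)/def2-SVP in the gas phase, in free energy (low modes after Grimme, 1 M), above the separated molecules.

Where does the step lead, once the saddle point is passed and C8-C9 and C6-C10 stand complete?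

The step ends with a -22.7 kcal/mol reaction energy at ωB97M-V/def2-TZVP//B3LYP-D3(BJ)/def2-SVP in the gas phase, in electronic energy, between the minima at the two ends of the path.

The same path carries a -16.6 kcal/mol reaction energy at B3LYP-D3(BJ)/def2-SVP in the gas phase, in electronic energy, between the minima at the two ends of the path.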